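Start at the reactant end, with two separate molecules and nothing taken on trust. The whole step as drawn is `c1ccc([C:6]#[N+:1][CH2-:9])cc1.c1cncc([C:8]#[CH:7])c1>>c1ccc([C:6]2=[N:1][CH2:9][CH:7]=[C:8]2c2cccnc2)cc1`. Look at the left-hand partner, `c1ccc([C:6]#[N+:1][CH2-:9])cc1`. C6 carries the phenyl ring and is triply bonded to N1. N1 bears a formal positive charge and is joined to the methylene end C9, which bears a formal negative charge. Now the right-hand partner, `c1cncc([C:8]#[CH:7])c1`. C8 carries the pyridine ring, and C7 is the terminal carbon of the triple bond, with one hydrogen on it. As drawn, from left to right, this step is a 1,3-dipolar cycloaddition of a nitrile ylide to an alkyne.

What does the drawing commit to? Two bonds form: C6-C8 and C9-C7. The product holds a five-membered ring. The phenyl ring stays on C6, the pyridine ring stays on C8, and C7 keeps its hydrogen. The formal charges on N1 and C9 are gone from the drawn product. C8-C7 and C6-N1 are each drawn as a triple bond on the left and as a double bond on the right. Those are the drawn ends of the path, and everything between them has to come from the calculation.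

For the numbers that come, the level is B3LYP-D3(BJ)/def2-SVP in the gas phase, the energies are given in electronic energy and a barrier is counted from the complex of the two partners, unless something else is named. By bond order is meant the Wiberg bond order in the IAO basis.

How far apart are C6 and C8, and C9 and C7, at the opening point of this path? 1% into the stretch of the path in which the bonds change, the electronic energy at B3LYP-D3(BJ)/def2-SVP in the gas phase stands at 8.0 kcal/mol above the complex of the two partners; C6-C8 is 2.78 Å long (bond order 0.04), C9-C7 is 2.77 Å long (0.07).

Where does the transition state lie? 25% of the stretch of the path in which the bonds change lies before the transition state. Is that early or late? Early or late is judged here by the bond orders: on average the two forming bonds have come 18% of their way at the transition state (early under 40%, late over 60%), which makes it early; the place on the way, in per cent of the stretch, is a second measure.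

How high is the saddle point? The calculation gives a barrier of 11.1 kcal/mol in electronic energy above the complex of the two partners at B3LYP-D3(BJ)/def2-SVP in the gas phase. Beside it stands a barrier of 14.1 kcal/mol in electronic energy above the complex of the two partners at ωB97M-V/def2-TZVP//B3LYP-D3(BJ)/def2-SVP in the gas phase.

Do C6-C8 and C9-C7 change together, or one after the other? Along the path C6-C8 lags behind C9-C7. Then a plain statement on the path as a whole: along the path the bonds change in one stage.

Past the saddle point, what are the lengths of C6-C8 and C9-C7 at the next point worth checking? 51% into the stretch of the path in which the bonds change, the electronic energy at B3LYP-D3(BJ)/def2-SVP in the gas phase stands at 1.3 kcal/mol below the complex of the two partners; C6-C8 is 2.30 Å long (bond order 0.40), C9-C7 is 2.00 Å long (0.66). The point at 51% of that stretch is not the path's end: its energy stands 81.6 kcal/mol above the minimum at the product end of the path. The step as a whole comes out with a -82.9 kcal/mol reaction energy in electronic energy between the minima at the two ends of the path at B3LYP-D3(BJ)/def2-SVP in the gas phase.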